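The forecaster could see the structures and the bonds that change, and it could see no number of the calculation. The drawn reaction is `C[N:3]=[N+:2]=[N-:9].Clc1cccc(C[C:6]#[CH:1])c1>>C[n:3]1[n:2][n:9][c:6](Cc2cccc(Cl)c2)[cH:1]1`. The step drawn here, read from left to right, is a 1,3-dipolar cycloaddition of an azide to an alkyne. Partner A is `C[N:3]=[N+:2]=[N-:9]`, which bears N2, N3 and N9, and partner B is `[CH:1]#[C:6]Cc1cccc(Cl)c1`, which bears C1 and C6. In the drawing N3 carries the methyl group, N9 is the terminal nitrogen of the azide chain, and N2 stands between them. C1 is the alkyne carbon that bears hydrogen, and C6 is the alkyne carbon joined to a methylene group, which leads on to a chlorinated benzene ring. Two bonds form, N3-C1 and N9-C6, and a five-membered ring closes that holds N2, N3, N9, C1 and C6.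

From these structures the forecaster reasoned that neither partner was strongly activated. It reasoned that the azide was only a modest dipole and that the alkyne carried just an alkyl substituent. The forecaster inferred that little push-pull polarization would be available to ease the barrier. The forecaster judged that the chlorine on the distant ring would be too remote to matter. A barrier characteristic of such an unactivated pair was expected above the complex of the two partners. At the transition state the two forming bonds should be similar in length. N3-C1 should be slightly the shorter of the two since C1 would be less encumbered and more accessible than C6. The forecaster concluded that moderately developed bonding would make the transition state central.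

The calculation takes these questions in turn, beginning with energy. The setting, unless another is named: electronic energy, ωB97X-D/def2-TZVP//B3LYP-D3(BJ)/def2-SVP, the gas phase, with a barrier measured from the complex of the two partners. Among the frontier orbitals, the gap from the HOMO of partner B to the LUMO of partner A at B3LYP-D3(BJ)/def2-SVP, 5.9 eV, is smaller than the gap from the HOMO of partner A to the LUMO of partner B at B3LYP-D3(BJ)/def2-SVP, 6.4 eV. Deforming each partner to its shape at the transition state has a price, and the electronic distortion energy of partner B at B3LYP-D3(BJ)/def2-SVP in the gas phase, 7.8 kcal/mol, is smaller than that of partner A, 18.1 kcal/mol. The 18.1 kcal/mol of electronic energy to distort partner A, the 7.8 kcal/mol of electronic energy to distort partner B and the electronic interaction energy of -11.7 kcal/mol between them add up to the barrier of 14.2 kcal/mol in electronic energy above the separated molecules at B3LYP-D3(BJ)/def2-SVP in the gas phase. With the complex as the starting point and the larger basis, the calculation arrives at a barrier of 24.8 kcal/mol at ωB97X-D/def2-TZVP//B3LYP-D3(BJ)/def2-SVP in the gas phase, in electronic energy, above the complex of the two partners. The blind forecast of 26.0 kcal/mol for the barrier in electronic energy above the complex of the two partners at ωB97X-D/def2-TZVP//B3LYP-D3(BJ)/def2-SVP in the gas phase came out 1.2 kcal/mol too high, which counts as a hit. Past the saddle point lies the product, with a -72.5 kcal/mol reaction energy at ωB97X-D/def2-TZVP//B3LYP-D3(BJ)/def2-SVP in the gas phase, in electronic energy, between the minima at the two ends of the path.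

The geometry comes next. The saddle point has a single imaginary frequency of 406i cm-1. The optimised structure has an N3-C1 distance of 2.17 Å at the transition state. The forecast of 2.15 Å for N3-C1 came out 0.02 Å too short, which counts as a hit. The other forming bond shows an N9-C6 distance of 2.21 Å. The forecast of 2.25 Å for N9-C6 came out 0.04 Å too long, which counts as a hit. For comparison, the finished ring has an N3-C1 distance of 1.36 Å at the product end of the path and an N9-C6 distance of 1.36 Å.

The path itself remains. Along the path the bonds change in one stage, and along the path N3-C1 and N9-C6 change together. The charges are IAO charges and the bond orders are of Wiberg's kind, in the IAO basis, at B3LYP-D3(BJ)/def2-SVP. The new bonds stand at an N3-C1 bond order of 0.28 at the transition state and an N9-C6 bond order of 0.28. Among the bonds already present in the partners, the calculation reports an N3-N2 bond order of 1.47, an N2-N9 bond order of 2.12 and a C1-C6 bond order of 2.54. The saddle point has a synchronicity of 0.97 at the transition state. N3-C1 has covered 23% of the way to its product bond order at the transition state, and N9-C6 has covered 21% of the way to its product bond order. The two forming bonds have made 22% of their change in bond order on average. The blind forecast that the transition state would be central does not hold: this is an early transition state.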